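`CS/[CH:9]=[CH:7]/[CH:6]=[CH2:1].O=C(C(F)(F)F)[CH:5]=[CH2:2]`

On seeing the two structures, the forecaster thought of a ring closure in which the electronic match between the two molecules should be good. The forecaster reasoned that the methylthio group on C9 would act as a lone-pair donor, and that it would raise the filled orbital of the four-carbon partner and put the largest coefficient on C1. The forecaster argued that the trifluoroacetyl group on C5 would pull the empty orbital of the alkene down, and that the largest coefficient there should sit on C2. With both groups at work the barrier was expected to be low for a cycloaddition of this kind. The forecaster judged that the exo approach would not be the most stabilised one, but it thought the climb should remain small all the same. The two new bonds were expected to form very unevenly. The forecaster pictured the contact of C1 with C2 as the one that should be far along at the saddle point, while the contact of C9 with C5 should trail it by a wide margin. The forecaster concluded that a low and uneven barrier of this sort would place the transition state early on the path.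

What the drawn structures fix is the following. C1-C2 forms and C9-C5 forms, so a six-membered carbocycle results that bears the methylthio group and the trifluoroacetyl group on neighbouring ring carbons. C6-C7 rises to a double bond, while C1-C6, C7-C9 and C2-C5 drop to single bonds. As for the names used from here on, partner A is `[CH2:1]=[CH:6]/[CH:7]=[CH:9]/SC`, which bears C1, C6, C7 and C9, and partner B is `[CH2:2]=[CH:5]C(=O)C(F)(F)F`, which bears C2 and C5. At the transition state the reacting atoms form a ring of six atoms, in the exo arrangement, with the carbonyl of the trifluoroacetyl group s-cis to the C2-C5 double bond.

Geometry comes before energy. The optimised saddle point has C1-C2 measuring 2.01 Å at the transition state. The forecast of 2.05 Å for C1-C2 is 0.04 Å longer than the calculated value and counts as a hit. The other contact of the ring is found as C9-C5 measuring 2.92 Å. For this distance, the forecast of 2.75 Å for C9-C5 is 0.17 Å shorter than the calculated value. At the far end the ring is closed, with C1-C2 measuring 1.53 Å at the product end of the path and C9-C5 measuring 1.54 Å.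

How much bonding these distances carry is a separate question, and a convention is needed to answer it: by bond order is meant the Wiberg bond order in the IAO basis, by charge the IAO charge, at B3LYP-D3(BJ)/def2-SVP. By that count C1-C2 has made 47% of its change in bond order at the transition state, and C9-C5 has made 12% of its change in bond order. The electron count of the two molecules has also moved at this point, since partner A has given up 0.25 e of charge at the transition state. The frontier orbitals of the separate molecules show a gap of 2.9 eV from the HOMO of partner A to the LUMO of partner B at B3LYP-D3(BJ)/def2-SVP, set against a gap of 6.9 eV from the HOMO of partner B to the LUMO of partner A at B3LYP-D3(BJ)/def2-SVP. As for the course of the whole reaction, the path runs in two stages through a single transition state, with no minimum between them. The calculation adds that on average the two forming bonds stand at 29% of their change in bond order at the transition state. On the location of the saddle point along the path, the blind forecast that the transition state would be early holds: the saddle point is early.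

The energies remain. Their convention is stated once: the level is ωB97M-V/def2-TZVP//B3LYP-D3(BJ)/def2-SVP in the gas phase and the energies are given in electronic energy, unless something else is named; a barrier is counted from the separated molecules. Ring closure comes with a -45.5 kcal/mol reaction energy in electronic energy between the separate, relaxed molecules of the two sides at ωB97M-V/def2-TZVP//B3LYP-D3(BJ)/def2-SVP in the gas phase. At the level of the geometry optimisation the climb is a 1.6 kcal/mol barrier in electronic energy above the separated molecules at B3LYP-D3(BJ)/def2-SVP in the gas phase. There it can be split into parts: the reshaping costs 12.4 kcal/mol of electronic energy to distort partner A into its transition-state shape at B3LYP-D3(BJ)/def2-SVP in the gas phase and 11.0 kcal/mol of electronic energy to distort partner B into its transition-state shape at B3LYP-D3(BJ)/def2-SVP in the gas phase. Set against these costs is an electronic interaction energy of -21.9 kcal/mol between the two distorted partners at the transition state at B3LYP-D3(BJ)/def2-SVP in the gas phase. The single-point refinement yields an 11.5 kcal/mol barrier in electronic energy above the separated molecules at ωB97M-V/def2-TZVP//B3LYP-D3(BJ)/def2-SVP in the gas phase. Regarding this height, the blind forecast of 10.0 kcal/mol for the barrier in electronic energy above the separated molecules at ωB97M-V/def2-TZVP//B3LYP-D3(BJ)/def2-SVP in the gas phase lies 1.5 kcal/mol under the calculated value and counts as a hit.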